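`[Rh+2:1]<-1<-2<-3<-4(<-[c]5([c]1(C)[c]2([c-]4(C)[c]35C)C)C)(<-[n:3]1c(c2ccccc2c(n1)O)-c1[cH:4]c(c(cc1)OC)OC)[O:6]C(=[O:5])C`

On both sides of this step the methyl-bearing ring sits on Rh1, N3 of the phthalazine holds to the metal, and O6 stays attached to Rh1, while the hydroxyl group on the phthalazine and both methoxy groups on the aryl ring remain in place.

`[Rh+2:1]<-1<-2<-3<-4(<-[c]5([c]1(C)[c]2([c-]4(C)[c]35C)C)C)(<-[n:3]1c(c2ccccc2c(n1)O)-c1[cH:4]c(c(cc1)OC)OC)[O:6]C(=[O:5])C>>[Rh+2:1]1<-2<-3<-4<-5(<-[c]6([c]5([c]4(C)[c-]3([c]62C)C)C)C)(<-[O:6]=C(C)[OH:5])<-[n:3]2nc(O)c3c(cccc3)c2-c2[c:4]1c(OC)c(cc2)OC`

The step is a metalation of an aromatic carbon by rhodium, with the proton passed to a bound carboxylate. An arrow in the drawing shows a ligand atom that lends electrons to the metal, and arrows from neighbouring carbons stand together for one side-on hold. The source of energies and coordinates is the neural network potential OrbMol v2. In the starting complex Rh1 carries pentamethylcyclopentadienyl and acetate. The drawing omits it, but at the start C4 is in contact with Rh1. As drawn, Rh1-C4 and H4-O5 form, and C4-H4 breaks. H4 sits on C4, the aryl carbon between the carbon joined to the phthalazine and the carbon carrying a methoxy group, and O5 is the carbonyl oxygen of the acetate. At the end Rh1, C4 and N3 form a five-membered ring with the two carbons that link the aryl ring to the phthalazine, and the acetic acid stays on Rh1 through O6.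

A forecaster saw the kind of step, the drawing and a short note on the start, and no number. The forecaster took the metal for a cationic, electron-poor rhodium centre and O5, the free carbonyl oxygen, for the internal base, with N3 as the directing donor. With C4 already touching Rh1 at the start, the aryl ring seemed pre-twisted and the costly part of the approach already paid, which left mostly proton transfer across a six-membered arrangement and pointed to a modest barrier. The two methoxy groups made C4 electron-rich, and the neighbouring methoxy gave it more density toward the metal, yet that same neighbour added some crowding against the methyl-bearing ring. The aryl also had to flatten toward the phthalazine to close the five-membered metallacycle, at the price of a peri clash, and these effects seemed to offset each other, which kept the forecast barrier from going lower. The product offered a strong rhodium-aryl bond, helped by the ortho oxygen substituent, but acetic acid held through its carbonyl oxygen was a weaker ligand than acetate, and the forecaster settled on a step near thermoneutral and slightly downhill. At the saddle point the metal-carbon bond was pictured as nearly formed and the C4-H4 bond as clearly stretched, with the proton roughly midway to O5.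

The calculation follows H4 from C4 to O5. Rh1-C4 runs from 2.62 Å through 2.22 Å at the saddle point to 2.04 Å. C4-H4 is 1.09 Å at the start and 1.34 Å at the saddle point. At the saddle point H4-O5 is 1.30 Å, at the end 0.99 Å. At the saddle point the angle C4-H4-O5 comes to 166°. At the start Rh1-O6 is 2.04 Å, at the saddle point 2.10 Å, at the end 2.18 Å. The angle O6-Rh1-C4 measures 100° in the transition state. At the transition state the angle N3-Rh1-C4 is 76°, at the end 77°. For Rh1-C4 at the transition state the forecast came to 2.19 Å, 0.03 Å too short, and for C4-H4 at the saddle the forecast stood at 1.35 Å, 0.01 Å too long.

OrbMol v2 approximates ωB97M-V/def2-TZVPD; a small network taught at that level on similar steps corrected its electronic energies. The whole is a cation with one charge, taken without a counterion. Barriers start from the starting form, as gas-phase electronic energy. The step climbs over a barrier that comes to 6.9 kcal/mol. The barrier is that of a single starting conformer. The barrier starts from the form with one free carboxylate arm, not from the chelate. The guess for the barrier, 9.0 kcal/mol, lay 2.1 kcal/mol too high. The end lies 4.8 kcal/mol below the start. The guess of -1.0 kcal/mol for end minus start proved 3.8 kcal/mol too high. The electronic energies hold no zero-point energy, while a hydrogen moves in this step. Just this one step of the cycle was computed.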